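Here is the step, `COC(=O)c1ccc([CH2:2][C:3][Cl:6])cc1>>COC(=O)c1ccc(/[CH:2]=[CH:3]\[Cl:6])cc1`, and here are the bonds that change in it: H2-C3 forms and H2-C2 breaks.

The step drawn here, read from left to right, is a 1,2-shift of hydrogen in a singlet carbene.

Read the left side with me. C3 carries Cl6 and is bonded to C2, while C2 carries H2, a second hydrogen and the benzene ring, whose para position holds the methyl ester group. On the right side the former H2 stands on C3, and C2-C3 rises to a double bond.

What do you want to know about this step? How high is the climb from left to right, and what exactly do you mean by that number? Which kind of energy are you quoting, and from which level? One saddle point can carry several numbers, all of them correct.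

Let us fix the convention: barriers are counted from the reactant at its lowest located minimum; unless something else is named they are given in electronic energy, in the gas phase, at ωB97M-V/def2-TZVP//B3LYP-D3(BJ)/def2-SVP. On that convention, the calculation gives you a barrier of 10.9 kcal/mol in electronic energy above the reactant at its lowest located minimum at ωB97M-V/def2-TZVP//B3LYP-D3(BJ)/def2-SVP in the gas phase.

Now walk through the kinds of energy. Put in the zero-point energy and you have a barrier of 9.3 kcal/mol in electronic energy with zero-point energy above the reactant at its lowest located minimum at ωB97M-V/def2-TZVP//B3LYP-D3(BJ)/def2-SVP in the gas phase. Seen as a shift, going from electronic energy to electronic energy with zero-point energy at B3LYP-D3(BJ)/def2-SVP in the gas phase lowers the barrier, counted from the reactant at its lowest located minimum, by 1.6 kcal/mol. Enthalpy is the next stop, with a barrier of 9.0 kcal/mol in enthalpy above the reactant at its lowest located minimum at ωB97M-V/def2-TZVP//B3LYP-D3(BJ)/def2-SVP in the gas phase. As a shift, going from electronic energy to enthalpy at B3LYP-D3(BJ)/def2-SVP in the gas phase lowers the barrier, counted from the reactant at its lowest located minimum, by 1.9 kcal/mol.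

And free energy? The free energy of activation is the difference in free energy between the saddle point and the reactant, with the enthalpy and the entropy term both counted at a chosen temperature and standard state. For this step you get a barrier of 9.8 kcal/mol in free energy (harmonic, 1 atm) above the reactant at its lowest located minimum at ωB97M-V/def2-TZVP//B3LYP-D3(BJ)/def2-SVP in the gas phase. Treat the low modes differently and you have a barrier of 9.6 kcal/mol in free energy (low modes after Grimme, 1 atm) above the reactant at its lowest located minimum at ωB97M-V/def2-TZVP//B3LYP-D3(BJ)/def2-SVP in the gas phase. Change the standard state and the harmonic treatment gives a barrier of 9.8 kcal/mol in free energy (harmonic, 1 M) above the reactant at its lowest located minimum at ωB97M-V/def2-TZVP//B3LYP-D3(BJ)/def2-SVP in the gas phase. The treatment of the low modes, on that same standard state, gives a barrier of 9.6 kcal/mol in free energy (low modes after Grimme, 1 M) above the reactant at its lowest located minimum at ωB97M-V/def2-TZVP//B3LYP-D3(BJ)/def2-SVP in the gas phase.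

What happens when you hold the geometries and change the method? On the geometries optimised at B3LYP-D3(BJ)/def2-SVP, the saddle point's and those of the minima on both sides, the barrier in electronic energy above the reactant at its lowest located minimum in the gas phase comes to 10.2 kcal/mol at B3LYP-D3(BJ)/def2-SVP, 11.8 kcal/mol at B3LYP-D3(BJ)/6-31G(d), 11.3 kcal/mol at B3LYP-D3(BJ)/def2-TZVP, 9.4 kcal/mol at PBE0-D3(BJ)/def2-TZVP and 10.9 kcal/mol at ωB97M-V/def2-TZVP. Take the shifts one at a time. In electronic energy in the gas phase, the change from B3LYP-D3(BJ)/def2-SVP to B3LYP-D3(BJ)/6-31G(d)//B3LYP-D3(BJ)/def2-SVP raises the barrier, counted from the reactant at its lowest located minimum, by 1.6 kcal/mol. In electronic energy in the gas phase, the change from B3LYP-D3(BJ)/def2-SVP to PBE0-D3(BJ)/def2-TZVP//B3LYP-D3(BJ)/def2-SVP moves the barrier, counted from the reactant at its lowest located minimum, by 0.8 kcal/mol, which counts as about the same.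

Where does the step lead? It ends at the product `COC(=O)c1ccc(/C=C\Cl)cc1`. The step has a reaction energy of -64.3 kcal/mol in electronic energy between the minima at the two ends of the path at B3LYP-D3(BJ)/def2-SVP in the gas phase. It also has a reaction energy of -59.0 kcal/mol in electronic energy between the minima at the two ends of the path at ωB97M-V/def2-TZVP//B3LYP-D3(BJ)/def2-SVP in the gas phase.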